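Student: How does this nitro-bearing ring give off carbon monoxide, and what does the path look like from one end to the other?

Tutor: Let us take it slowly and begin with the drawing itself. Here is the reaction as drawn: `O=[N+]([O-])[C:3]1=[C:8](C(F)(F)F)[O:5][C:1](=[O:6])[C:10]1=[O:9]>>[O+:6]#[C-:1].O=[N+]([O-])[C:3]([C:8](C(F)(F)F)=[O:5])=[C:10]=[O:9]`. The reactant is a five-membered ring of four carbons and one oxygen. Going round it, the atoms are C3, C8, O5, C1 and C10. C3 carries the nitro group, C8 carries the trifluoromethyl group, and a double bond joins these two carbons. O5 is the ring oxygen, bonded to both C8 and C1. C1 carries the carbonyl oxygen O6, C10 carries the carbonyl oxygen O9, and these two carbonyl carbons are bonded directly to each other. C10 closes the ring to C3.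

As drawn, from left to right, this step is a loss of carbon monoxide from a furan-2,3-dione to an alpha-oxoketene.

Now compare the two sides atom by atom. On the right, C1 and O6 stand alone as carbon monoxide. For that, two ring bonds must break: O5-C1 and C1-C10. Both belong to C1, so the ring opens at that one carbon. The other product keeps C3, C8, C10, O5 and O9 in an open chain. In it, O5-C8 rises to a double bond, C10-C3 rises to a double bond, and C3-C8 drops to a single bond; in the carbon monoxide, C1-O6 rises to a triple bond. The nitro group stays on C3 and the trifluoromethyl group stays on C8.

A word on the numbers from here on: the level is B3LYP-D3(BJ)/def2-SVP in the gas phase and the energies are given in electronic energy, unless something else is named; a barrier is counted from the minimum at the reactant end of the path. The bond orders are of Wiberg's kind, in the IAO basis and the charges are IAO charges.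

The place to watch is C1, with its bonds to O5 and C10. 3% into the stretch of the path in which the bonds change, the electronic energy at B3LYP-D3(BJ)/def2-SVP in the gas phase stands at 5.2 kcal/mol above the minimum at the reactant end of the path; O5-C1 is 1.54 Å long (bond order 0.78), C1-C10 is 1.59 Å long (0.85).

Do these two bonds change together or one after the other? Along the path O5-C1 changes before C1-C10. O5-C1 is half changed at 21% of the stretch of the path in which the bonds change, and C1-C10 is half changed at 45% of that stretch.

How many stages does the path have? The path has a single stage.

Where does the transition state lie? The transition state lies at 50% of the stretch of the path in which the bonds change. Judged by how far the bond changes have come, the transition state is late.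

Which of the two bonds has come further at that point? At the transition state, C1-C10 is less advanced than O5-C1. Look once more at O5-C1 and C1-C10: 50% into the stretch of the path in which the bonds change, the electronic energy at B3LYP-D3(BJ)/def2-SVP in the gas phase stands at 22.5 kcal/mol above the minimum at the reactant end of the path; O5-C1 is 2.15 Å long (bond order 0.18), C1-C10 is 2.05 Å long (0.38).

At 50% of that stretch the path is not yet at its end: the energy there lies 11.8 kcal/mol above the minimum at the product end of the path. The calculation gives a reaction energy in electronic energy between the minima at the two ends of the path at B3LYP-D3(BJ)/def2-SVP in the gas phase that comes to 10.7 kcal/mol.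

How high is the barrier that the ring has to pass? The climb comes out as a barrier in electronic energy above the minimum at the reactant end of the path at B3LYP-D3(BJ)/def2-SVP in the gas phase that comes to 22.5 kcal/mol. Beside it stands a barrier in electronic energy above the minimum at the reactant end of the path at ωB97M-V/def2-TZVP//B3LYP-D3(BJ)/def2-SVP in the gas phase that comes to 22.1 kcal/mol.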